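`COC[C:4]([CH-:2][N+:5](C)=[CH2:8])=[C:10](C)[CH3:3]`

In the reactant a methoxymethyl group sits on C4, two methyl groups sit on C10, one of them the C3 methyl group that carries H3, and a methyl group on N5 stands beside the methylene carbon C8: `COC[C:4]([CH-:2][N+:5](C)=[CH2:8])=[C:10](C)[CH3:3]>>COC/[C:4](=[CH:2]/[N:5](C)[CH3:8])[C:10](C)=[CH2:3]`. The step drawn here, read from left to right, is a [1,6] shift of hydrogen from a methyl group, cis to the dipole on the far carbon of the vinyl group, to the methylene end of a vinyl azomethine ylide, giving an N-methyl-1-aminodiene. The reactant is an azomethine ylide with formal charges on neighbouring atoms: N5 is positive and double-bonded to C8, and C2, which bears one hydrogen, is negative and single-bonded to N5. C2 is also joined to C4, and a double bond links C4 to C10. The product carries no formal charges. It is a diene along the chain C3, C10, C4, C2, with N5 on the terminal carbon C2 as a dimethylamino group, and with the methoxymethyl group and a methyl group on its two inner carbons. H3-C8 forms and H3-C3 breaks, as H3 passes from C3 to C8. C8 bears three hydrogens in the product, and C3 is a methylene end with two. C3-C10 rises to a double bond. C4-C2 rises to a double bond. C10-C4 drops to a single bond. N5-C8 drops to a single bond. As drawn, N5 and C10 stand cis across C4-C2. Electronic energies in the gas phase are used throughout; the two levels differ in how the energy is computed, not in the structures: the geometries are those of B3LYP-D3(BJ)/def2-SVP; each reaction energy is taken between the reactant and the product, each at its lowest located minimum. The reaction energy of this step is -24.1 kcal/mol at B3LYP-D3(BJ)/def2-SVP, -27.3 kcal/mol at ωB97M-V/def2-TZVP: the reaction energy shifts by -3.2 kcal/mol. Among the 127 steps counted for this class, the shift has a median of -4.5 kcal/mol, eight of ten from -5.7 kcal/mol to -3.3 kcal/mol; this step is among those counted and lies over that span. As to a further step of the class, the reaction energy at ωB97M-V/def2-TZVP is estimated as the one at B3LYP-D3(BJ)/def2-SVP less 4.5 kcal/mol, usually to within 1.2 kcal/mol, that span's farthest reach from its median; such a margin covers the move from one level to the other and says nothing of the error left at the second. For this step the rule yields -24.1 kcal/mol less 4.5 kcal/mol, that is -28.6 kcal/mol; the value computed at ωB97M-V/def2-TZVP is -27.3 kcal/mol; the two values lie 1.3 kcal/mol apart, outside the margin; without the median shift the two values lie 3.2 kcal/mol apart.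

How often such an estimate holds was counted on some computed cases of the class; for further cases it may hold less often.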